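`CNC(=O)/[CH:5]=[CH:3]/[CH2:8][O:7][C:6]#[N:9]`

Student: If a paper quotes one barrier for this rearrangement, how does that number depend on the level at which it was evaluated?

Tutor: Start with the ring of atoms in which the bonds change. At the saddle point the reacting atoms C5, C3, C8, O7, C6 and N9 form a ring of six atoms, and the amide carbonyl group is s-cis to the reacting C3-C5 double bond. Now read the starting material, `CNC(=O)/[CH:5]=[CH:3]/[CH2:8][O:7][C:6]#[N:9]`. The methylene carbon C8 carries the oxygen O7 of a cyanate group, and O7 is joined to C6, which is triply bonded to the terminal nitrogen N9. On the other side of C8 stands the double bond between C3 and C5, and C5 carries the methylamide group.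

In the product, `CNC(=O)[C@@H:5]([CH:3]=[CH2:8])[N:9]=[C:6]=[O:7]`, the nitrogen sits on C5. N9-C5 forms and O7-C8 breaks. The other four bonds of the ring change their order. C8-C3 rises to a double bond, which gives a vinyl group on C5. C3-C5 drops to a single bond. C6-O7 rises to a double bond and N9-C6 drops to a double bond, so the cyanate has become an isocyanate bound through nitrogen.

Two questions are open. How high is the saddle point above the reactant, and how does that height differ from one level to the next? A convention comes before any energy: the level is B3LYP-D3(BJ)/def2-SVP in the gas phase and the energies are given in electronic energy, unless something else is named; a barrier is counted from the reactant at its lowest located minimum. The saddle point and the minima on both sides were optimised at that level, and every other level is a single point on those structures.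

At the level of the geometries, the climb comes out as a barrier in electronic energy above the reactant at its lowest located minimum at B3LYP-D3(BJ)/def2-SVP in the gas phase that comes to 12.0 kcal/mol. The step as a whole has a reaction energy of -29.8 kcal/mol in electronic energy between the separate, relaxed molecules of the two sides at B3LYP-D3(BJ)/def2-SVP in the gas phase.

Next in the list, the calculation finds a barrier in electronic energy above the reactant at its lowest located minimum at PBE0-D3(BJ)/def2-TZVP//B3LYP-D3(BJ)/def2-SVP in the gas phase that comes to 14.2 kcal/mol. Against the geometry's own level, in electronic energy in the gas phase, the change from B3LYP-D3(BJ)/def2-SVP to PBE0-D3(BJ)/def2-TZVP//B3LYP-D3(BJ)/def2-SVP raises the barrier, counted from the reactant at its lowest located minimum, by 2.2 kcal/mol. For the two sides of the step this level yields a reaction energy of -29.4 kcal/mol in electronic energy between the separate, relaxed molecules of the two sides at PBE0-D3(BJ)/def2-TZVP//B3LYP-D3(BJ)/def2-SVP in the gas phase.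

The third level returns a barrier in electronic energy above the reactant at its lowest located minimum at ωB97M-V/def2-TZVP//B3LYP-D3(BJ)/def2-SVP in the gas phase that comes to 17.4 kcal/mol. It also has a reaction energy of -26.7 kcal/mol in electronic energy between the separate, relaxed molecules of the two sides at ωB97M-V/def2-TZVP//B3LYP-D3(BJ)/def2-SVP in the gas phase. As for the shift, in electronic energy in the gas phase, the change from B3LYP-D3(BJ)/def2-SVP to ωB97M-V/def2-TZVP//B3LYP-D3(BJ)/def2-SVP raises the barrier, counted from the reactant at its lowest located minimum, by 5.4 kcal/mol.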